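Draw the two alkynes side by side, `C#Cc1cccc([N+](=O)[O-])c1` and `C#Cc1ncco1`, along with the partner they both meet, `C=[N+]=[N-]`. With the atoms labelled, the 3-nitrophenyl case is `[CH2:8]=[N+:3]=[N-:4].O=[N+]([O-])c1cccc([C:6]#[CH:2])c1>>O=[N+]([O-])c1cccc([C:6]2=[CH:2][N:4]=[N:3][CH2:8]2)c1` and the oxazol-2-yl case is `[CH2:8]=[N+:3]=[N-:4].c1coc([C:6]#[CH:2])n1>>c1coc([C:6]2=[CH:2][N:4]=[N:3][CH2:8]2)n1`. The one thing swapped between the two flasks is the group on C6. That group sits directly on a reacting atom: C6 is the alkyne carbon where the new bond C8-C6 forms. At its neighbour C2, which carries a hydrogen, the new bond N4-C2 forms. Two bonds form in this step. In the product, C8, C6, C2, N4 and N3 make a ring of five atoms. C8-N3 drops to a single bond, and C6-C2 is drawn double where the alkyne had a triple bond.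

So what does the swap on C6 do to the barrier? What follows is electronic energy at ωB97M-V/def2-TZVP on geometries from B3LYP-D3(BJ)/def2-SVP in the gas phase, with each barrier counted from the separated molecules, wherever nothing else is named. For this pair of alkynes, going from the oxazol-2-yl member to the 3-nitrophenyl member raises the barrier in electronic energy above the separated molecules at ωB97M-V/def2-TZVP//B3LYP-D3(BJ)/def2-SVP in the gas phase by 5.8 kcal/mol, from 11.1 kcal/mol to 16.9 kcal/mol.

Now to the transition states themselves. Charges are IAO charges and bond orders are Wiberg bond orders in the IAO basis, at B3LYP-D3(BJ)/def2-SVP. As for the position on the path, the transition state is early in both members. Start at the atom where the swap was made: how far has C8-C6 come with each group? Then step over to the neighbouring carbon: how far has N4-C2 come? And what charge sits on C8, N4, C6 and C2 in each case? The two members are about the same in the share of its change in bond order that C8-C6 has made, the share of its change in bond order that N4-C2 has made, the charge on C8, the charge on N4, the charge on C6 and the charge on C2, all at the transition state.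

Where does each reaction end up once the ring has closed? Here the reaction energy in electronic energy between the separate, relaxed molecules of the two sides at ωB97M-V/def2-TZVP//B3LYP-D3(BJ)/def2-SVP in the gas phase for the oxazol-2-yl member, -61.7 kcal/mol, is lower than that for the 3-nitrophenyl member, -56.5 kcal/mol.

The two barriers can also be set side by side with the method that gave the geometries, where the barrier in electronic energy above the separated molecules at B3LYP-D3(BJ)/def2-SVP in the gas phase for the oxazol-2-yl member, 8.0 kcal/mol, is lower than that for the 3-nitrophenyl member, 13.7 kcal/mol.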